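Which groups sit on the reacting atoms? The step as drawn is `c1ccc(S/[CH:5]=[CH:2]/[CH:4]=[CH2:1])cc1.CC(=O)[C:3]#[CH:6]>>CC(=O)[C:3]1=[CH:6][CH2:1][CH:4]=[CH:2][C@H:5]1Sc1ccccc1`. In `[CH2:1]=[CH:4]/[CH:2]=[CH:5]/Sc1ccccc1` the phenylthio group sits on C5, which is doubly bonded to C2, and C2 is joined to C4, which is doubly bonded to the methylene end C1. In `[CH:6]#[C:3]C(C)=O` the acetyl group sits on C3, which is triply bonded to C6, and C6 bears a hydrogen.

What changes in the bonds? C1-C6 and C5-C3 form in the same step. C4-C2 rises to a double bond, while C1-C4 and C2-C5 drop to single bonds. C6-C3 drops to a double bond. The product `CC(=O)[C:3]1=[CH:6][CH2:1][CH:4]=[CH:2][C@H:5]1Sc1ccccc1` carries a ring of six carbons, with the phenylthio group on C5 next to the acetyl group on C3. The step drawn here, read from left to right, is a Diels-Alder reaction with an alkyne as the dienophile. Turning an acyl group about its bond to the alkyne carbon can give more than one saddle point, and only one of them is given here, so its barrier is not shown to be the lowest; in a check of twelve reactions of ester and ketone alkynes (b3lyp-d3bj with def2-svp, three starts each, one group turned) two or three were found, the next about as high as the lowest on ten.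

What should the energies be? The forecaster reasoned that the phenylthio group should raise the occupied frontier orbital of the diene. It reasoned that the ketone should lower the empty frontier orbital of the alkyne. That pairing was expected to lower the barrier. The forecaster thought that the alkyne would be somewhat less reactive than a comparably activated alkene, and that the s-cis form of the diene would cost a little. For the overall change, the forecaster reasoned that converting two pi bonds into two sigma bonds should be strongly exothermic. It expected an alkyne to give more energy than an alkene, with the strong triple bond converted to a double bond in a ring.

How high is the saddle point? The setting, unless another is named: electronic energy, ωB97M-V/def2-TZVP//B3LYP-D3(BJ)/def2-SVP, the gas phase, with a barrier measured from the separated molecules. The calculation gives a 15.9 kcal/mol barrier above the separated molecules, in electronic energy at ωB97M-V/def2-TZVP//B3LYP-D3(BJ)/def2-SVP in the gas phase. The blind forecast of 21.0 kcal/mol for the barrier in electronic energy above the separated molecules at ωB97M-V/def2-TZVP//B3LYP-D3(BJ)/def2-SVP in the gas phase was 5.1 kcal/mol too high.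

From where is the barrier counted? The two partners form a complex, and the saddle point stands at an 18.2 kcal/mol barrier above the complex of the two partners, in electronic energy at ωB97M-V/def2-TZVP//B3LYP-D3(BJ)/def2-SVP in the gas phase. Counted from the complex of the two partners the barrier in electronic energy at B3LYP-D3(BJ)/def2-SVP in the gas phase is 5.2 kcal/mol higher than counted from the separated molecules. Keep basis-set superposition in mind: with a double-zeta basis, partners that sit close use each other's basis functions, so the complex and the saddle point both come out a few kcal/mol too low relative to the separated molecules.

What do other levels make of the same geometries? With the saddle point and the minima on both sides kept as optimised at B3LYP-D3(BJ)/def2-SVP, the barrier in electronic energy above the separated molecules in the gas phase comes to 5.8 kcal/mol at B3LYP-D3(BJ)/def2-SVP, 15.7 kcal/mol at B3LYP/6-31G(d), 14.4 kcal/mol at ωB97X-D/6-311+G(d,p) and 15.9 kcal/mol at ωB97M-V/def2-TZVP. Two of these values can be read as shifts. From B3LYP-D3(BJ)/def2-SVP to B3LYP/6-31G(d)//B3LYP-D3(BJ)/def2-SVP the barrier, counted from the separated molecules, rises by 9.9 kcal/mol; both barriers are in electronic energy in the gas phase. Likewise, from B3LYP-D3(BJ)/def2-SVP to ωB97X-D/6-311+G(d,p)//B3LYP-D3(BJ)/def2-SVP the barrier, counted from the separated molecules, rises by 8.6 kcal/mol; both barriers are in electronic energy in the gas phase.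

What does a continuum medium do to the saddle point? At B3LYP-D3(BJ)/def2-SVP, in electronic energy, a conductor-like polarizable continuum model of acetonitrile in place of the gas phase moves the barrier, counted from the separated molecules, by 1.0 kcal/mol: the two values count as about the same. At B3LYP-D3(BJ)/def2-SVP, in electronic energy, the SMD (solvation model based on density) continuum model of acetonitrile in place of the gas phase raises the barrier, counted from the separated molecules, by 1.1 kcal/mol. Turning to toluene, at B3LYP-D3(BJ)/def2-SVP, in electronic energy, a conductor-like polarizable continuum model of toluene in place of the gas phase moves the barrier, counted from the separated molecules, by 0.7 kcal/mol: the two values count as about the same. At B3LYP-D3(BJ)/def2-SVP, in electronic energy, the SMD (solvation model based on density) continuum model of toluene in place of the gas phase raises the barrier, counted from the separated molecules, by 1.1 kcal/mol.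

Where does the step lead? The step has a reaction energy of -68.7 kcal/mol between the separate, relaxed molecules of the two sides, in electronic energy at ωB97M-V/def2-TZVP//B3LYP-D3(BJ)/def2-SVP in the gas phase. The blind forecast of -45.0 kcal/mol for the reaction energy in electronic energy between the separate, relaxed molecules of the two sides at ωB97M-V/def2-TZVP//B3LYP-D3(BJ)/def2-SVP in the gas phase was 23.7 kcal/mol too high. The path has a reaction energy of -66.4 kcal/mol between the minima at the two ends of the path, in electronic energy at ωB97M-V/def2-TZVP//B3LYP-D3(BJ)/def2-SVP in the gas phase. The same path has a reaction energy of -68.1 kcal/mol between the minima at the two ends of the path, in electronic energy at B3LYP-D3(BJ)/def2-SVP in the gas phase.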